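Question: how far does the barrier of the fragmentation `C=[C:6]1[C:5](=O)[NH:9]C[C:4]1=C>>C=[C:4]1C[NH:9]1.C=[C:6]=[C:5]=O` move when the energy on one set of optimised structures is taken at other levels of theory?

Answer. At the saddle point the reacting atoms form a ring of four atoms: N9, C5, C6 and C4. In the reactant `C=[C:6]1[C:5](=O)[NH:9]C[C:4]1=C` these four belong to a five-membered lactam ring. N9 is bonded to the carbonyl carbon C5, C5 to C6, and C6 to C4. A methylene group links C4 back to N9. C6 and C4 each carry a methylene group outside the ring.

To reach the products, N9-C5 breaks and C6-C4 breaks. This releases C5 and C6, with the oxygen on C5 and the methylene group on C6, as the cumulene `C=[C:6]=[C:5]=O`. C5-C6, drawn single in the lactam, rises to a double bond. N9-C4 forms, and with the ring methylene group it closes the three-membered ring of `C=[C:4]1C[NH:9]1`, which keeps its methylene group on C4.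

The saddle point and the minima on both sides of it were optimised at B3LYP-D3(BJ)/def2-SVP in the gas phase. Every other level is a single point on those structures. Two questions are open. By how much does each change of level move the barrier? How high is the barrier at each level?

The convention comes first: what follows is electronic energy at B3LYP-D3(BJ)/def2-SVP in the gas phase wherever nothing else is named, with each barrier counted from the minimum at the reactant end of the path.

The shifts are taken in the order of the level names, starting with the same basis set. According to the calculation, going from B3LYP-D3(BJ)/def2-SVP to B3LYP/def2-SVP//B3LYP-D3(BJ)/def2-SVP, in electronic energy in the gas phase, moves the barrier, counted from the minimum at the reactant end of the path, by 0.4 kcal/mol, which counts as about the same. Next, on the triple-zeta side, going from B3LYP-D3(BJ)/def2-SVP to M06-2X/def2-TZVP//B3LYP-D3(BJ)/def2-SVP, in electronic energy in the gas phase, moves the barrier, counted from the minimum at the reactant end of the path, by 0.6 kcal/mol, which counts as about the same. For the remaining level, going from B3LYP-D3(BJ)/def2-SVP to ωB97M-V/def2-TZVP//B3LYP-D3(BJ)/def2-SVP, in electronic energy in the gas phase, raises the barrier, counted from the minimum at the reactant end of the path, by 1.9 kcal/mol.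

Now the barriers themselves, in the same order. At the level of the geometry the calculation gives a 122.1 kcal/mol barrier in electronic energy above the minimum at the reactant end of the path at B3LYP-D3(BJ)/def2-SVP in the gas phase. Then it gives a 121.7 kcal/mol barrier in electronic energy above the minimum at the reactant end of the path at B3LYP/def2-SVP//B3LYP-D3(BJ)/def2-SVP in the gas phase. The third value is a 121.6 kcal/mol barrier in electronic energy above the minimum at the reactant end of the path at M06-2X/def2-TZVP//B3LYP-D3(BJ)/def2-SVP in the gas phase. The fourth is a 124.1 kcal/mol barrier in electronic energy above the minimum at the reactant end of the path at ωB97M-V/def2-TZVP//B3LYP-D3(BJ)/def2-SVP in the gas phase.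

The reaction energies stand apart and keep the same order of levels. The calculation gives a 96.3 kcal/mol reaction energy in electronic energy between the minima at the two ends of the path at B3LYP-D3(BJ)/def2-SVP in the gas phase. Next comes a 94.3 kcal/mol reaction energy in electronic energy between the minima at the two ends of the path at B3LYP/def2-SVP//B3LYP-D3(BJ)/def2-SVP in the gas phase. Then comes a 92.0 kcal/mol reaction energy in electronic energy between the minima at the two ends of the path at M06-2X/def2-TZVP//B3LYP-D3(BJ)/def2-SVP in the gas phase. The series closes with a 95.6 kcal/mol reaction energy in electronic energy between the minima at the two ends of the path at ωB97M-V/def2-TZVP//B3LYP-D3(BJ)/def2-SVP in the gas phase.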